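Student: How can one saddle point have several barriers?

Tutor: Start with the drawing: `C/[N+:9]([O-:4])=[CH:6]/c1cccc(Cl)c1.C/[CH:5]=[CH:1]/C=O>>C[N:9]1[O:4][C@@H:5](C)[C@H:1](C=O)[C@@H:6]1c1cccc(Cl)c1`. In the first molecule, C6 carries a hydrogen and a phenyl ring bearing chlorine, while N9 carries a methyl group and O4. N9 has a formal positive charge and O4 a formal negative one. In the second molecule, C5 carries a methyl group and C1 carries the formyl group. As drawn, from left to right, this step is a 1,3-dipolar cycloaddition of a nitrone to an alkene. Two bonds form, C6-C1 and O4-C5. The product holds a ring of five atoms: N9, O4, C5, C1 and C6. C6-N9 drops to a single bond, and C1-C5 drops to a single bond.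

The saddle point in question is exo, with the formyl group s-trans to the reacting C1-C5 double bond. How high does it stand? Above what, and in which kind of energy?

First fix a convention. The setting, unless another is named: electronic energy, ωB97M-V/def2-TZVP//B3LYP-D3(BJ)/def2-SVP, the gas phase, with a barrier measured from the separated molecules. On that footing the calculation gives a barrier of 12.1 kcal/mol at ωB97M-V/def2-TZVP//B3LYP-D3(BJ)/def2-SVP in the gas phase, in electronic energy, above the separated molecules.

Now walk through the kinds of energy. With zero-point energy the step has a barrier of 13.5 kcal/mol at ωB97M-V/def2-TZVP//B3LYP-D3(BJ)/def2-SVP in the gas phase, in electronic energy with zero-point energy, above the separated molecules. Enthalpy gives a barrier of 12.8 kcal/mol at ωB97M-V/def2-TZVP//B3LYP-D3(BJ)/def2-SVP in the gas phase, in enthalpy, above the separated molecules. Free energy comes next, with a barrier of 27.1 kcal/mol at ωB97M-V/def2-TZVP//B3LYP-D3(BJ)/def2-SVP in the gas phase, in free energy (harmonic, 1 atm), above the separated molecules. Treating the low modes after Grimme yields a barrier of 27.8 kcal/mol at ωB97M-V/def2-TZVP//B3LYP-D3(BJ)/def2-SVP in the gas phase, in free energy (low modes after Grimme, 1 atm), above the separated molecules.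

For dissolved molecules, the standard state of a free energy is the fixed reference concentration at which each species is taken to be present. On the molar standard state, the harmonic treatment gives a barrier of 25.2 kcal/mol at ωB97M-V/def2-TZVP//B3LYP-D3(BJ)/def2-SVP in the gas phase, in free energy (harmonic, 1 M), above the separated molecules. With the low modes after Grimme, the same standard state gives a barrier of 25.9 kcal/mol at ωB97M-V/def2-TZVP//B3LYP-D3(BJ)/def2-SVP in the gas phase, in free energy (low modes after Grimme, 1 M), above the separated molecules.

Then there is the starting point. The two molecules can first form a complex, and that minimum at the reactant end of the path is a zero of its own. Counted from the complex of the two partners the barrier in electronic energy at B3LYP-D3(BJ)/def2-SVP in the gas phase is 10.8 kcal/mol higher than counted from the separated molecules. One caution: in a basis of this size each partner borrows the other's basis functions once the two are close, which lowers the complex and the transition state by a few kcal/mol against the separated molecules (basis-set superposition).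

Now return to the setting of the first barrier. From the complex, the step has a barrier of 20.7 kcal/mol at ωB97M-V/def2-TZVP//B3LYP-D3(BJ)/def2-SVP in the gas phase, in electronic energy, above the complex of the two partners. The free energy with low modes after Grimme gives a barrier of 23.2 kcal/mol at ωB97M-V/def2-TZVP//B3LYP-D3(BJ)/def2-SVP in the gas phase, in free energy (low modes after Grimme, 1 atm), above the complex of the two partners.

Where does the step lead? The step has a reaction energy of -17.3 kcal/mol at ωB97M-V/def2-TZVP//B3LYP-D3(BJ)/def2-SVP in the gas phase, in electronic energy, between the minima at the two ends of the path. The same path has a reaction energy of -8.2 kcal/mol at B3LYP-D3(BJ)/def2-SVP in the gas phase, in electronic energy, between the minima at the two ends of the path.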